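What sits on or next to the reacting atoms in `FC(F)(F)/[CH:3]=[CH:1]/[CH:6]=[CH2:8].C[C:4]#[C:9]C#N>>C[C:4]1=[C:9](C#N)[C@@H:3](C(F)(F)F)[CH:1]=[CH:6][CH2:8]1`? C3 carries a trifluoromethyl group, and C8 is a bare methylene end. On the other partner, C4 carries a methyl group and C9 carries a cyano group. C8-C4 and C3-C9 are the two new bonds, and they close a six-membered ring. As drawn, C1-C3 and C8-C6 drop to single bonds, C6-C1 rises to a double bond, and C4-C9 goes from triple to double.

As drawn, from left to right, this step is a Diels-Alder reaction with an alkyne as the dienophile.

What should such a step cost? The forecaster reasoned that the cyano group would make the alkyne electron-poor and that the trifluoromethyl group would pull density from the diene too. It reasoned that this mismatch should weaken the frontier-orbital interaction and raise the barrier. Alkynes were expected to be poorer dienophiles than alkenes, and the methyl group on C4 should deactivate slightly. What might the step release? The forecaster reasoned that exchanging two pi bonds for two sigma bonds should be strongly exothermic. It expected the relief of a triple bond to give somewhat more than an alkene case would, and it judged substituent effects to be modest.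

Before any number, a sceptic asks which energy is meant and where it is counted from. What follows is electronic energy at ωB97M-V/def2-TZVP on geometries from B3LYP-D3(BJ)/def2-SVP in the gas phase, with each barrier counted from the separated molecules, wherever nothing else is named.

How high, then, is the saddle point? The calculation finds a 26.3 kcal/mol barrier above the separated molecules, in electronic energy at ωB97M-V/def2-TZVP//B3LYP-D3(BJ)/def2-SVP in the gas phase. The blind forecast of 22.0 kcal/mol for the barrier in electronic energy above the separated molecules at ωB97M-V/def2-TZVP//B3LYP-D3(BJ)/def2-SVP in the gas phase lies 4.3 kcal/mol under the calculated value.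

Does zero-point energy change the answer? The computed value becomes a 27.6 kcal/mol barrier above the separated molecules, in electronic energy with zero-point energy at ωB97M-V/def2-TZVP//B3LYP-D3(BJ)/def2-SVP in the gas phase. And enthalpy? Here the saddle point stands at a 26.9 kcal/mol barrier above the separated molecules, in enthalpy at ωB97M-V/def2-TZVP//B3LYP-D3(BJ)/def2-SVP in the gas phase. What remains is free energy, which brings a 39.7 kcal/mol barrier above the separated molecules, in free energy (harmonic, 1 atm) at ωB97M-V/def2-TZVP//B3LYP-D3(BJ)/def2-SVP in the gas phase. The barrier, counted from the separated molecules, rises by 13.4 kcal/mol when free energy (harmonic, 1 atm) takes the place of electronic energy at B3LYP-D3(BJ)/def2-SVP in the gas phase.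

Are the soft vibrations to be trusted as harmonic? The treatment of low modes after Grimme gives each vibration an entropy between that of a harmonic oscillator and that of a free rotor, closer to the rotor the softer the vibration, while zero-point energy and enthalpy stay harmonic. Treated that way, the saddle point has a 40.3 kcal/mol barrier above the separated molecules, in free energy (low modes after Grimme, 1 atm) at ωB97M-V/def2-TZVP//B3LYP-D3(BJ)/def2-SVP in the gas phase.

What does the standard state do? The harmonic treatment gives a 37.8 kcal/mol barrier above the separated molecules, in free energy (harmonic, 1 M) at ωB97M-V/def2-TZVP//B3LYP-D3(BJ)/def2-SVP in the gas phase. The treatment of low modes gives a 38.4 kcal/mol barrier above the separated molecules, in free energy (low modes after Grimme, 1 M) at ωB97M-V/def2-TZVP//B3LYP-D3(BJ)/def2-SVP in the gas phase.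

Where does the step lead? It ends at `CC1=C(C#N)[C@@H](C(F)(F)F)C=CC1`. The path shows a reaction energy of -60.9 kcal/mol between the minima at the two ends of the path, in electronic energy at ωB97M-V/def2-TZVP//B3LYP-D3(BJ)/def2-SVP in the gas phase. The geometry method yields a reaction energy of -57.8 kcal/mol between the minima at the two ends of the path, in electronic energy at B3LYP-D3(BJ)/def2-SVP in the gas phase. The separate molecules yield a reaction energy of -63.3 kcal/mol between the separate, relaxed molecules of the two sides, in electronic energy at ωB97M-V/def2-TZVP//B3LYP-D3(BJ)/def2-SVP in the gas phase. The blind forecast of -50.0 kcal/mol for the reaction energy in electronic energy between the separate, relaxed molecules of the two sides at ωB97M-V/def2-TZVP//B3LYP-D3(BJ)/def2-SVP in the gas phase lies 13.3 kcal/mol over the calculated value.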